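`N#CCC[C:4](CCC#N)=[O+:8][O-:7].[OH2:6]`

Two bonds have to be made and one broken: C4-O6 and O7-H6 form, and O6-H6 breaks, in the reaction `N#CCC[C:4](CCC#N)=[O+:8][O-:7].[OH2:6]>>N#CCC[C:4](CCC#N)([O:8][OH:7])[OH:6]`. The step drawn here, read from left to right, is a gas-phase addition of the O-H bond of a single water or alcohol molecule across a carbonyl oxide.

On the left, C4 carries two identical chains, each running through two methylene groups to a cyano group, and a double bond to O8. O8 bears the formal positive charge. O7, bonded to O8 alone, bears the formal negative charge. The water molecule brings O6 and H6, and O6 holds a second hydrogen that stays on it. On the right, C4 carries the same two chains, O6 as a hydroxyl group, and O8, now joined through O7 to H6 as a hydroperoxy group. C4 has three neighbours on the left and four on the right. O7 has one neighbour on the left, O8, and two on the right, O8 and the former H6. C4-O8 drops to a single bond, and both formal charges are gone.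

Two conventions apply from here on. For the energies, barriers are counted from the complex of the two partners; unless something else is named they are given in electronic energy, in the gas phase, at B3LYP-D3(BJ)/def2-SVP. For the bonds, by bond order is meant the Wiberg bond order in the IAO basis.

The atoms to look at along the path are C4, O6, O7 and H6. 3% into the stretch of the path in which the bonds change, the electronic energy at B3LYP-D3(BJ)/def2-SVP in the gas phase stands at 4.1 kcal/mol above the complex of the two partners; C4-O6 is 2.34 Å long (bond order 0.09), O7-H6 is 1.81 Å long (0.11), O6-H6 is 0.99 Å long (0.77).

Where does the transition state lie? The transition state lies at 41% of the stretch of the path in which the bonds change.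

How high does the path reach at that point? The calculation gives a barrier in electronic energy above the complex of the two partners at B3LYP-D3(BJ)/def2-SVP in the gas phase that comes to 9.5 kcal/mol. Next to it stands a barrier in electronic energy above the complex of the two partners at ωB97M-V/def2-TZVP//B3LYP-D3(BJ)/def2-SVP in the gas phase that comes to 10.3 kcal/mol.

How far have the three forming and breaking bonds come there? The three forming and breaking bonds have made 33% of their change in bond order at the transition state, on average: by that measure (under 40% early, over 60% late) it is early; where it lies on the way, in per cent of the stretch, is another measure.

And how do O7-H6 and O6-H6 stand against each other at that point? O7-H6 and O6-H6 are about equally far along at the transition state.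

Do these two bonds change together or one after the other? Along the path O7-H6 and O6-H6 change together. Along the path the bonds change in one stage.

Where along the stretch does each of the three bonds reach the middle of its change? C4-O6 reaches half of its change at 48% of the stretch of the path in which the bonds change, O7-H6 reaches half of its change at 47% of that stretch, and O6-H6 reaches half of its change at 48% of that stretch.

The bonds to read beyond the transition state are C4-O6, O7-H6 and O6-H6 once more. 78% into the stretch of the path in which the bonds change, the electronic energy at B3LYP-D3(BJ)/def2-SVP in the gas phase stands at 14.0 kcal/mol below the complex of the two partners; C4-O6 is 1.66 Å long (bond order 0.80), O7-H6 is 0.99 Å long (0.74), O6-H6 is 1.66 Å long (0.13).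

The point at 78% of that stretch is not the path's end: its energy stands 14.8 kcal/mol above the minimum at the product end of the path. The calculation arrives at a reaction energy in electronic energy between the minima at the two ends of the path at B3LYP-D3(BJ)/def2-SVP in the gas phase that comes to -28.8 kcal/mol.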